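Question: follow the addition of `[O-:4][N+:3]#[C:7]Cl` to `COC(=O)[C:1]1=[CH:5]CCC1=O` along its computed path and say where the transition state lies, what its barrier is, and in what order the new bonds appear.

Answer. Start with the bonds. C7-C1 forms and O4-C5 forms. These join the two ends of the three-atom unit C7, N3, O4 to the two carbons of the ring alkene, so a new ring closes. With labels, the partners are `Cl[C:7]#[N+:3][O-:4]` and `COC(=O)[C:1]1=[CH:5]CCC1=O`, and the product is `COC(=O)[C@:1]12C(=O)CC[C@H:5]1[O:4][N:3]=[C:7]2Cl`. In the drawn structures C7-N3 drops to a double bond, and C1-C5 drops to a single bond. C7 carries the chlorine atom. C1 carries the ester group and is bonded to the ketone carbon of the five-membered carbocycle, while C5 carries a hydrogen atom. In the product C1 and C5 belong to both rings. At the transition state the reacting atoms form a ring of five atoms, and a carbonyl group conjugated with the reacting double bond is s-cis to that bond.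

Three things are open. Where on the path does the transition state lie? How high is it? Does one of the two new bonds appear ahead of the other, or do both appear at once?

Two conventions are needed for the answer. For the energies, energies are given in electronic energy at B3LYP-D3(BJ)/def2-SVP in the gas phase, unless something else is named, and a barrier is counted from the complex of the two partners. For the bonding, charges are IAO charges and bond orders are Wiberg bond orders in the IAO basis.

Now walk the path from the reactant end. What to look at there is the pair of gaps between the partners, from the chlorine-bearing carbon to the ester-bearing carbon and from the oxygen to the alkene carbon with the hydrogen. In the calculation, 2% into the stretch of the path in which the bonds change, the electronic energy at B3LYP-D3(BJ)/def2-SVP in the gas phase stands at 5.5 kcal/mol above the complex of the two partners; C7-C1 is 2.67 Å long (bond order 0.03), O4-C5 is 2.52 Å long (0.07).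

The next thing to look for is the top of the profile. On its place, the transition state comes at 34% of the stretch of the path in which the bonds change, and judged by how far the bond changes have come, the transition state is early. Its height comes out as a barrier of 10.7 kcal/mol in electronic energy above the complex of the two partners at B3LYP-D3(BJ)/def2-SVP in the gas phase. A single-point energy on the same geometry yields a barrier of 13.5 kcal/mol in electronic energy above the complex of the two partners at ωB97M-V/def2-TZVP//B3LYP-D3(BJ)/def2-SVP in the gas phase.

Then comes the question of sequence, which is settled by following both bond orders through the stretch. As for the profile, the path runs in one stage. For the two new bonds, along the path O4-C5 and C7-C1 change together. The midpoints of their changes are computed too: C7-C1 reaches half of its change at 55% of the stretch of the path in which the bonds change, and O4-C5 reaches half of its change at 53% of that stretch.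

What remains is the product end, where the same two distances are read again, now as ring bonds of the bicyclic product. Here 98% into the stretch of the path in which the bonds change, the electronic energy at B3LYP-D3(BJ)/def2-SVP in the gas phase stands at 31.1 kcal/mol below the complex of the two partners; C7-C1 is 1.59 Å long (bond order 0.90), O4-C5 is 1.54 Å long (0.86).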